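I start with what the forecaster could see: two drawn molecules, the list of bonds that change, and the question. It saw no computed number. I do the same and look at the drawing.

Partner A is `[CH2:9]=[N+:1]=[N-:5]`, which bears N1, N5 and C9, and partner B is `C/[CH:3]=[CH:4]/B(OC)OC`, which bears C3 and C4. The whole reaction is `[CH2:9]=[N+:1]=[N-:5].COB(OC)/[CH:4]=[CH:3]/C>>COB(OC)[C@@H:4]1[CH2:9][N:1]=[N:5][C@H:3]1C`. C9-C4 forms. N5-C3 forms. The product `COB(OC)[C@@H:4]1[CH2:9][N:1]=[N:5][C@H:3]1C` holds a ring of five atoms as drawn, with the boronic ester group on C4 and the methyl group on C3. No bond breaks.

Now the forecaster's line of thought. The forecaster reasoned that the empty orbital on boron would polarise the alkene toward the carbon remote from boron. It reasoned that C9 would be the nucleophilic end of the three-atom unit, and that this end should then prefer C3. The forecaster thought that joining C9 to C4 would make poor use of boron, and that this should add to the barrier. It expected the two new bonds to come out close in length, since neither end should be strongly preferred. The carbon-carbon contact was expected to be the tighter of the two, and the nitrogen-carbon contact was expected to be somewhat more stretched. The forecaster assumed that bringing two molecules into one would add an entropic cost on top of the electronic barrier. It expected both forming bonds to stand near the midpoint of their making, so the transition state should be central.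

I commit to that and move on to the computed saddle point. The reacting atoms form a ring of five atoms there, and the vibrational analysis shows a single imaginary frequency of 440i cm-1. I take the carbon-carbon contact as my opening check: the optimised structure has C9-C4 measuring 2.29 Å at the transition state. The forecast of 2.25 Å for C9-C4 was 0.04 Å too short, which counts as a hit. Next the nitrogen-carbon contact, where I find N5-C3 measuring 2.17 Å. On this distance: the forecast of 2.38 Å for N5-C3 was 0.21 Å too long.

How far have the bonds come? A convention is needed here: the bond orders are of Wiberg's kind, in the IAO basis and the charges are IAO charges, at B3LYP-D3(BJ)/def2-SVP. With that settled, C9-C4 stands at 33% of its change in bond order at the transition state, and N5-C3 stands at 36% of its change in bond order. Averaged, the two forming bonds have made 34% of their change in bond order on average. As for where the saddle point lies on the path, the blind forecast that the transition state would be central does not hold: this is an early transition state.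

What does it cost to get there? The convention for energies: unless something else is named, an energy here is a free energy (harmonic, 1 atm) at ωB97M-V/def2-TZVP on geometries from B3LYP-D3(BJ)/def2-SVP in the gas phase, and a barrier is counted from the separated molecules. I split the electronic part into its pieces of bending and binding: the 21.2 kcal/mol of electronic energy to distort partner A, the 6.0 kcal/mol of electronic energy to distort partner B and the electronic interaction energy of -16.0 kcal/mol between them add up to the barrier of 11.2 kcal/mol in electronic energy above the separated molecules at B3LYP-D3(BJ)/def2-SVP in the gas phase. Then the free energy, where the calculation yields a barrier in free energy (harmonic, 1 atm) above the separated molecules at ωB97M-V/def2-TZVP//B3LYP-D3(BJ)/def2-SVP in the gas phase that comes to 28.3 kcal/mol. The blind forecast of 26.0 kcal/mol for the barrier in free energy (harmonic, 1 atm) above the separated molecules at ωB97M-V/def2-TZVP//B3LYP-D3(BJ)/def2-SVP in the gas phase was 2.3 kcal/mol too low.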